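`CC(C)Cc1cc[c:2]([N:7]=[N+:9]=[N-:4])[n:6]c1`

The azide group stands on C2 of a pyridine ring, attached through N7, with N9 in the middle of the chain and N4 at its terminus. The ring nitrogen N6 is bonded directly to C2. The isobutyl group stands on a ring carbon separated from N6 by one further ring carbon. The step as drawn is `CC(C)Cc1cc[c:2]([N:7]=[N+:9]=[N-:4])[n:6]c1>>CC(C)Cc1cc[c:2]2[n:7][n:9][n:4][n:6]2c1`. As drawn, from left to right, this step is an azide-tetrazole ring closure. Reading across the arrow, the N6-N4 bond forms. In the drawn product, a five-membered ring of four nitrogens and one carbon shares an edge with the six-membered ring.

The saddle point and the minima on both sides were optimised at B3LYP-D3(BJ)/def2-SVP in the gas phase. Four other levels enter as single points on those structures. How high is the barrier at each of them? What reaction energy does each give, and with what sign? How far does each barrier stand from the value at the level of the geometry?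

Barriers are counted from the reactant at its lowest located minimum; unless something else is named they are given in electronic energy, in the gas phase, at B3LYP-D3(BJ)/def2-SVP. For the geometry's own level, the calculation finds a 20.6 kcal/mol barrier in electronic energy above the reactant at its lowest located minimum at B3LYP-D3(BJ)/def2-SVP in the gas phase. The first single point gives a 21.3 kcal/mol barrier in electronic energy above the reactant at its lowest located minimum at B3LYP/def2-SVP//B3LYP-D3(BJ)/def2-SVP in the gas phase. Next comes a 20.9 kcal/mol barrier in electronic energy above the reactant at its lowest located minimum at PBE0-D3(BJ)/def2-SVP//B3LYP-D3(BJ)/def2-SVP in the gas phase. The step then faces a 22.0 kcal/mol barrier in electronic energy above the reactant at its lowest located minimum at ωB97X-D/def2-SVP//B3LYP-D3(BJ)/def2-SVP in the gas phase. The one level here with another basis set returns a 21.2 kcal/mol barrier in electronic energy above the reactant at its lowest located minimum at M06-2X/6-31G(d)//B3LYP-D3(BJ)/def2-SVP in the gas phase.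

Now the reaction energies, taken in the same order of levels. The geometry's own level yields a 0.7 kcal/mol reaction energy in electronic energy between the separate, relaxed molecules of the two sides at B3LYP-D3(BJ)/def2-SVP in the gas phase. The first single point gives a 1.5 kcal/mol reaction energy in electronic energy between the separate, relaxed molecules of the two sides at B3LYP/def2-SVP//B3LYP-D3(BJ)/def2-SVP in the gas phase. The next entry is a -3.7 kcal/mol reaction energy in electronic energy between the separate, relaxed molecules of the two sides at PBE0-D3(BJ)/def2-SVP//B3LYP-D3(BJ)/def2-SVP in the gas phase. The calculation then arrives at a -3.5 kcal/mol reaction energy in electronic energy between the separate, relaxed molecules of the two sides at ωB97X-D/def2-SVP//B3LYP-D3(BJ)/def2-SVP in the gas phase. The sequence closes with a -5.6 kcal/mol reaction energy in electronic energy between the separate, relaxed molecules of the two sides at M06-2X/6-31G(d)//B3LYP-D3(BJ)/def2-SVP in the gas phase.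

The barriers can now be set beside the value from the level of the geometry, level by level. In electronic energy in the gas phase, the change from B3LYP-D3(BJ)/def2-SVP to B3LYP/def2-SVP//B3LYP-D3(BJ)/def2-SVP moves the barrier, counted from the reactant at its lowest located minimum, by 0.7 kcal/mol, which counts as about the same. Next, in electronic energy in the gas phase, the change from B3LYP-D3(BJ)/def2-SVP to PBE0-D3(BJ)/def2-SVP//B3LYP-D3(BJ)/def2-SVP moves the barrier, counted from the reactant at its lowest located minimum, by 0.2 kcal/mol, which counts as about the same. Then, in electronic energy in the gas phase, the change from B3LYP-D3(BJ)/def2-SVP to ωB97X-D/def2-SVP//B3LYP-D3(BJ)/def2-SVP raises the barrier, counted from the reactant at its lowest located minimum, by 1.3 kcal/mol. Finally, in electronic energy in the gas phase, the change from B3LYP-D3(BJ)/def2-SVP to M06-2X/6-31G(d)//B3LYP-D3(BJ)/def2-SVP moves the barrier, counted from the reactant at its lowest located minimum, by 0.6 kcal/mol, which counts as about the same.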